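`[H]/N=[C:1](\[NH2:7])[C:8](N)(N)/[C:5](N)=N/[H]`

The bonds of this step change in a ring of four atoms at the saddle point, C1, C8, C5 and N7, and the reaction as drawn is `[H]/N=[C:1](\[NH2:7])[C:8](N)(N)/[C:5](N)=N/[H]>>N=[C:1]=[C:8](N)N.N=[C:5](N)[NH2:7]`. This step is classed by the bonds that change in it: a carbon-nitrogen bond forms, a carbon-carbon bond breaks, a carbon-nitrogen bond breaks and a carbon-carbon single bond becomes a double bond; the other members are steps that start from one molecule, taken from two public data sets and computed anew, that share this pattern. In the steps of one class the same bonds change and the same ones share an atom; the members have at most 10 non-hydrogen atoms.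

The single reactant, `[H]/N=[C:1](\[NH2:7])[C:8](N)(N)/[C:5](N)=N/[H]`, is built round C8, a saturated carbon that carries two amino groups and two amidine carbons, C1 and C5. Each of these two amidine carbons bears an imino group with its hydrogen. C1 also bears the amino nitrogen N7, and C5 bears an amino group of its own. In the drawing, N7 and C5 are separated by C1 and C8, which stand between them along the chain of the ring atoms. Four bonds are involved in the step. C1-N7 breaks, and C5-N7 forms, which gives the amino nitrogen N7 a new carbon partner. C8-C5 breaks, and this separates the amidine unit at C5 from the rest of the molecule. C8-C1 rises to a double bond. One molecule thus gives two. In the ketenimine `N=[C:1]=[C:8](N)N`, C1 now has its imino group on one side and the new double bond to C8 on the other. In guanidine, `N=[C:5](N)[NH2:7]`, C5 now bears three nitrogens, N7 among them.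

B3LYP-D3(BJ)/def2-SVP for energies, geometries and harmonic frequencies alike, an ideal gas at 298.15 K and 1 atm; in this class one molecule passes through the saddle point, and barriers count from the minimum at the reactant end of the path. The Gibbs free energy of activation is the electronic barrier plus the changes in zero-point energy and thermal enthalpy, plus the entropy term, which is minus the temperature times the change in entropy. -2.0 kcal/mol: that is the correction of this step, whose barrier is 82.5 kcal/mol in electronic energy and 80.5 kcal/mol in free energy. Four in five of 387 counted steps of the class show a correction from -3.4 kcal/mol to -0.8 kcal/mol, median -1.9 kcal/mol; this step's correction lies inside that range. An estimate for a further step of the class: its electronic barrier with 1.9 kcal/mol taken off, give or take 1.5 kcal/mol; at least four counted steps in five bear that out. For this step the median correction gives 80.6 kcal/mol, the computed barrier 80.5 kcal/mol: a gap of 0.1 kcal/mol, inside the margin.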